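`C[C:6]1=[C:2](F)[CH2:7][S:8](=O)(=O)[CH2:9]1>>C[C:6]([C:2](F)=[CH2:7])=[CH2:9].O=[S:8]=O`

`C[C:6]1=[C:2](c2ccco2)[CH2:7][S:8](=O)(=O)[CH2:9]1>>C[C:6]([C:2](c1ccco1)=[CH2:7])=[CH2:9].O=[S:8]=O`

As drawn, from left to right, either reaction is a cheletropic loss of sulfur dioxide from a 3-sulfolene to a diene.

One group is swapped between the two starting materials: the fluoro member carries a fluorine atom on C2, and the 2-furyl member carries a 2-furyl group on that same carbon. The rest of the drawing is common to both. Each molecule is a five-membered ring of C2, C6, C9, S8 and C7, with a double bond between C6 and C2, a methyl group on C6 and two oxygens on the sulfur, S8. C7 and C9 are the methylene carbons that hold the sulfur in the ring. In both reactions C7-S8 and C9-S8 break, the ring opens, and the sulfur leaves with its two oxygens. No new bond joins atoms that were apart. The double bonds shift along the carbon chain: C7-C2 rises to a double bond, C6-C9 rises to a double bond, and C2-C6 drops to a single bond. The changed group sits on C2, which keeps all its neighbours and is bonded to C7, a carbon that loses sulfur. The products are sulfur dioxide and an open-chain diene, with the methyl group on C6 and the fluorine atom or 2-furyl group on C2.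

Both kinds of energy are asked on one set of geometries, optimised at B3LYP-D3(BJ)/def2-SVP, with the harmonic frequencies from there; both members' barriers are counted from the reactant at its lowest located minimum; the numbers compared are barriers at B3LYP-D3(BJ)/def2-SVP in the gas phase; no lower barrier is named where the two lie within 1.0 kcal/mol; the free energies are for 298.15 K, each molecule taken as an ideal gas at 1 atm.

For the fluoro member the barrier in electronic energy is 20.0 kcal/mol, for the 2-furyl member it is 22.2 kcal/mol; the fluoro member's is the lower by 2.2 kcal/mol.

In free energy, the fluoro member has a barrier of 16.3 kcal/mol and the 2-furyl member one of 20.5 kcal/mol: the fluoro member has the lower one, by 4.2 kcal/mol.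

The barriers move by -3.7 kcal/mol for the fluoro member and by -1.7 kcal/mol for the 2-furyl member between electronic energy and free energy; with its sign, as the 2-furyl member's barrier less the fluoro member's, the gap reads +2.2 kcal/mol and then +4.2 kcal/mol: a move of 2.0 kcal/mol.

With 397 pairs of 293 reactions of this class counted, the sizes of the moves have these medians: 2.5 kcal/mol for a barrier, 0.4 kcal/mol for a gap; for eight of ten gaps the move is 1.2 kcal/mol or less; counted over the 225 pairs whose gap is called in electronic energy: the same order in free energy in 179, the other order in none, too close to call in 46; the count holds this pair too.

For a further pair of this class, the gap in free energy is usually found within 1.2 kcal/mol of the gap in electronic energy; against a gap's 0.4 kcal/mol, a barrier's own median move is 2.5 kcal/mol: twice as much or more; what is counted is how the change of the kind of energy carries through a pair, not the error of the harmonic treatment.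

This pair's gap moves by 2.0 kcal/mol, beyond the 1.2 kcal/mol that eight of ten keep; the fluoro member has the lower barrier in electronic energy and in free energy alike: the order holds.

How often such an estimate holds was counted on some computed cases of the class; for further cases it may hold less often.

With the geometries unchanged, a better level, ωB97M-V/def2-TZVP, gives electronic barriers of 33.9 kcal/mol for the fluoro member and 37.3 kcal/mol for the 2-furyl member.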